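Look at the bonds to be made and broken in `C[B:8](C)[C@H:1]1[CH:7]=[CH:4][CH:2]=[C:6]1c1ccccc1>>C[B:8](C)[C@@:6]1(c2ccccc2)[CH:1]=[CH:7][CH:4]=[CH:2]1`: B8-C6 has to form, and B8-C1 has to break. As drawn, from left to right, this step is a [1,5]-sigmatropic shift of a boryl group around a cyclopentadiene ring.

What do you have on the left? A ring of five carbon atoms, which you read round as C1, C7, C4, C2 and C6, with C6 joined back to C1. C1 is the one saturated carbon of that ring: it bears a hydrogen and the boron atom B8. And what does B8 carry? Two methyl groups, and C1 is its third neighbour. The four remaining ring carbons make up two double bonds, C4-C7 and C6-C2, linked through the C2-C4 single bond. C7, C4 and C2 each bear one hydrogen. C6 bears the phenyl group and no hydrogen.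

Where does boron go? Its new partner is C6, a direct ring neighbour of C1 and the carbon that holds the phenyl group. The two methyl groups stay on B8, and the phenyl group stays on C6.

What happens to the ring bonds? Four of them change their order. C6-C2 drops to a single bond, and so does C4-C7. C1-C7 rises to a double bond, and C2-C4 rises to a double bond as well.

What is new on the right, in `C[B:8](C)[C:6]1(c2ccccc2)[CH:1]=[CH:7][CH:4]=[CH:2]1`? The saturated ring carbon is now C6, bearing both B8 and the phenyl group, while C1 keeps its hydrogen and has become part of a double bond.

Barriers from the reactant at its lowest located minimum, in electronic energy, in the gas phase, on geometries optimised at B3LYP-D3(BJ)/def2-SVP. 7.4 kcal/mol at M06-2X/def2-TZVP, 7.4 kcal/mol at ωB97M-V/def2-TZVP: this step's barrier moves by 0.0 kcal/mol between the two. That move has a median of +0.6 kcal/mol in its class (44 steps computed alike) and runs from 0.0 kcal/mol to +0.9 kcal/mol in eight of ten: this step lies at the lower edge of that span. For a next step of this class computed alike: add the class's median to the barrier at M06-2X/def2-TZVP and allow for 0.6 kcal/mol: in eight of ten or more of these steps the sum lay that near the barrier at ωB97M-V/def2-TZVP. For this step too the sum came within the allowance: 8.0 kcal/mol, 0.6 kcal/mol from its barrier at ωB97M-V/def2-TZVP; with nothing added the two barriers lie 0.0 kcal/mol apart; this step is itself among the 44 steps counted.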